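Which number is "the barrier" of this step, when one saddle point can be quoted in several ways?

The bonds in question stand in the reaction as drawn, `CC(=O)[C:4](C(C)=O)=[S+:6][O-:8].FC(F)(F)[C:5]#[CH:7]>>CC(=O)[C:4]1(C(C)=O)[S:6][O:8][C:5](C(F)(F)F)=[CH:7]1`. Two bonds form: C4-C7 joins the carbon that carries the two acetyl groups to the hydrogen-bearing alkyne carbon, and O8-C5 joins the oxygen to the alkyne carbon that carries the trifluoromethyl group. Nothing is drawn as cut completely: C4-S6 drops to a single bond, and C7-C5 is drawn triple on one side and double on the other. The product has a ring of five atoms: C4, S6, O8, C5 and C7.

As drawn, from left to right, this step is a 1,3-dipolar cycloaddition of a sulfine (a thiocarbonyl oxide) to an alkyne.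

How high does the saddle point stand above the two molecules? How far does that number move from one kind of energy to the next? And where does the step end?

Let us settle the convention: unless something else is named, barriers are counted from the separated molecules and given in electronic energy, in the gas phase, at ωB97M-V/def2-TZVP//B3LYP-D3(BJ)/def2-SVP. The calculation finds a barrier that comes to 20.3 kcal/mol in electronic energy above the separated molecules at ωB97M-V/def2-TZVP//B3LYP-D3(BJ)/def2-SVP in the gas phase.

Now take the kinds of energy one at a time. Zero-point energy is the vibrational energy that a molecule keeps even at absolute zero. Counting that term, the step has a barrier that comes to 20.7 kcal/mol in electronic energy with zero-point energy above the separated molecules at ωB97M-V/def2-TZVP//B3LYP-D3(BJ)/def2-SVP in the gas phase. At B3LYP-D3(BJ)/def2-SVP in the gas phase, electronic energy with zero-point energy in place of electronic energy moves the barrier, counted from the separated molecules, by 0.4 kcal/mol: the two values count as about the same.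

Enthalpy is next, with a barrier that comes to 20.5 kcal/mol in enthalpy above the separated molecules at ωB97M-V/def2-TZVP//B3LYP-D3(BJ)/def2-SVP in the gas phase. Then comes free energy, where the step shows a barrier that comes to 32.8 kcal/mol in free energy (harmonic, 1 atm) above the separated molecules at ωB97M-V/def2-TZVP//B3LYP-D3(BJ)/def2-SVP in the gas phase. At B3LYP-D3(BJ)/def2-SVP in the gas phase, free energy (harmonic, 1 atm) in place of electronic energy raises the barrier, counted from the separated molecules, by 12.5 kcal/mol.

Treating the low modes after Grimme brings a barrier that comes to 33.8 kcal/mol in free energy (low modes after Grimme, 1 atm) above the separated molecules at ωB97M-V/def2-TZVP//B3LYP-D3(BJ)/def2-SVP in the gas phase.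

The standard state remains to be changed. For harmonic modes the step then has a barrier that comes to 30.9 kcal/mol in free energy (harmonic, 1 M) above the separated molecules at ωB97M-V/def2-TZVP//B3LYP-D3(BJ)/def2-SVP in the gas phase. For low modes after Grimme it has a barrier that comes to 31.9 kcal/mol in free energy (low modes after Grimme, 1 M) above the separated molecules at ωB97M-V/def2-TZVP//B3LYP-D3(BJ)/def2-SVP in the gas phase.

Each of these numbers belongs to the same saddle point, and each needs its kind of energy named beside it.

Where does the step lead? The path has a -57.8 kcal/mol reaction energy in electronic energy between the minima at the two ends of the path at B3LYP-D3(BJ)/def2-SVP in the gas phase. The step shows a -51.5 kcal/mol reaction energy in electronic energy between the minima at the two ends of the path at ωB97M-V/def2-TZVP//B3LYP-D3(BJ)/def2-SVP in the gas phase.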